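I start with what is drawn. The first molecule is `COc1ccc([C:7]#[N+:5][O-:3])cc1`, a nitrile oxide. C7 carries a benzene ring, and that ring has a methoxy group para to C7. C7 is bonded to N5 and N5 to O3. N5 has the positive formal charge and O3 the negative one. The second molecule is `O=C[C:1](Cl)=[CH2:2]`. C1 carries a chlorine and a formyl group. C2 is a bare methylene end, joined to C1 by the double bond.

Which end goes where? Each end of the first molecule can meet either end of the second, and I count two ways. On the substituted carbon at carbon path, `COc1ccc([C:7]#[N+:5][O-:3])cc1.O=C[C:1](Cl)=[CH2:2]>>COc1ccc([C:7]2=[N:5][O:3][CH2:2][C@:1]2(Cl)C=O)cc1`, C7-C1 forms and O3-C2 forms. On the substituted carbon at oxygen path, `COc1ccc([C:7]#[N+:5][O-:3])cc1.O=C[C:1](Cl)=[CH2:2]>>COc1ccc([C:7]2=[N:5][O:3][C@@:1](Cl)(C=O)[CH2:2]2)cc1`, C7-C2 forms and O3-C1 forms. Each product has a ring of five atoms: C7, N5, O3 and the two alkene carbons. C1-C2 drops to a single bond and C7-N5 drops from a triple to a double bond on both paths. C1 keeps its chlorine and its formyl group on both paths. The two products differ in one thing: the atom of the first molecule that holds C1. The reacting atoms form a ring of five atoms at each transition state, and in each transition state the formyl group is s-cis to the reacting C1-C2 double bond.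

Now the forecast made from the structures alone. The forecaster reasoned that the formyl group would polarise the alkene and make C2 the more electrophilic end. That pull alone would send O3 to C2. The forecaster judged that the two alkene ends would differ only weakly in their orbital coefficients. It reasoned that C7 with its aryl ring would have trouble reaching C1 with its chlorine and formyl group. It pictured the slim O3 reaching C1 and C7 bonding to the open C2. It thought that a carbon-oxygen bond at a carbon bearing chlorine would gain from two electronegative substituents on one carbon. The forecaster expected that the substituted carbon at oxygen path would have the lower barrier.

From here on, unless the sentence names something else, read every energy as electronic energy at ωB97M-V/def2-TZVP on geometries from B3LYP-D3(BJ)/def2-SVP in the gas phase and every barrier as measured from the separated molecules. On the barriers, the blind forecast that the substituted carbon at oxygen path would have the lower barrier does not hold: the barrier in electronic energy above the separated molecules at ωB97M-V/def2-TZVP//B3LYP-D3(BJ)/def2-SVP in the gas phase on the substituted carbon at oxygen path, 10.3 kcal/mol, and that on the substituted carbon at carbon path, 10.2 kcal/mol, are about the same.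

Now I walk each path to its transition state. The bond orders are of Wiberg's kind, in the IAO basis, at B3LYP-D3(BJ)/def2-SVP.

I take the substituted carbon at carbon path. C7-C1 has made 25% of its change in bond order at the transition state of the substituted carbon at carbon path, and O3-C2 has made 39% of its change in bond order. For the pair, on average the two forming bonds stand at 32% of their change in bond order. I note a synchronicity of 0.79 at the transition state of the substituted carbon at carbon path.

Now the substituted carbon at oxygen path. C7-C2 has made 35% of its change in bond order at the transition state of the substituted carbon at oxygen path, and O3-C1 has made 15% of its change in bond order. C7-C2 is further along than O3-C1 at the transition state of the substituted carbon at oxygen path. Across both bonds, on average the two forming bonds stand at 25% of their change in bond order at the transition state of the substituted carbon at oxygen path. I note a synchronicity of 0.61 at the transition state of the substituted carbon at oxygen path.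

Time to commit on the two paths. The barrier in electronic energy above the separated molecules at ωB97M-V/def2-TZVP//B3LYP-D3(BJ)/def2-SVP in the gas phase of the substituted carbon at carbon path and that of the substituted carbon at oxygen path lie 0.1 kcal/mol apart, which counts as about the same. The substituted carbon at carbon path and the substituted carbon at oxygen path lie too close to name a winner.

What sets the two transition states apart? I ask about progress. The mean share of their change in bond order that the two forming bonds have made at the transition state of the substituted carbon at oxygen path, 25%, is smaller than that at the transition state of the substituted carbon at carbon path, 32%. Next comes the balance between the two forming bonds. The synchronicity at the transition state of the substituted carbon at carbon path, 0.79, is larger than that at the transition state of the substituted carbon at oxygen path, 0.61. Where on the path do they stand? The transition state is early in both paths.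

I move on to the two products. The reaction energy in electronic energy between the separate, relaxed molecules of the two sides at ωB97M-V/def2-TZVP//B3LYP-D3(BJ)/def2-SVP in the gas phase on the substituted carbon at carbon path, -44.4 kcal/mol, is higher than that on the substituted carbon at oxygen path, -51.0 kcal/mol.

Last I turn to the barriers at the level that gave the geometries. The barrier in electronic energy above the separated molecules at B3LYP-D3(BJ)/def2-SVP in the gas phase on the substituted carbon at carbon path, 6.5 kcal/mol, is higher than that on the substituted carbon at oxygen path, 4.6 kcal/mol.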